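Before trusting any number, what can the drawings alone tell us? In `CCOc1cccc([C:2]#[N+:8][S-:9])c1` a chain of three atoms hangs on a benzene ring that also bears an ethoxy group. C2 is bonded directly to that ring, N8 stands in the middle with a formal positive charge, and S9 ends the chain with a formal negative charge. The partner `Cl[C:5]#[CH:1]` is a two-carbon triple bond with different ends: C5 bears the chlorine and C1 bears a hydrogen.

What has to be settled, then, is which end meets which. On the substituted carbon at carbon path, C2-C5 and S9-C1 form, as in `CCOc1cccc([C:2]#[N+:8][S-:9])c1.Cl[C:5]#[CH:1]>>CCOc1cccc(-[c:2]2[n:8][s:9][cH:1][c:5]2Cl)c1`, and the chlorine ends up on the ring atom next to the aryl-bearing carbon. On the substituted carbon at sulfur path, C2-C1 and S9-C5 form, and the product is `CCOc1cccc(-c2cc(Cl)sn2)c1`, with the chlorine on the ring atom beside sulfur. Each product holds a five-membered ring, and the two differ only in where the chlorine stands.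

Can the structures alone choose between them? The forecaster reasoned that C2 would be the electrophilic end of the three-atom chain and S9 the nucleophilic end. It reasoned that lone-pair donation from chlorine would make C1 the electron-rich alkyne carbon and leave C5 the better acceptor. The forecaster expected that C2 would pair with C1 and S9 with C5. It argued that the other pairing would put the aryl ring and the chlorine on neighbouring ring atoms. The forecaster expected that the substituted carbon at sulfur path would have the lower barrier.

Unless something else is named, an energy here is an electronic energy at ωB97M-V/def2-TZVP on geometries from B3LYP-D3(BJ)/def2-SVP in the gas phase, and a barrier is counted from the separated molecules. The blind forecast that the substituted carbon at sulfur path would have the lower barrier does not hold: the barrier in electronic energy above the separated molecules at ωB97M-V/def2-TZVP//B3LYP-D3(BJ)/def2-SVP in the gas phase on the substituted carbon at carbon path, 12.8 kcal/mol, and that on the substituted carbon at sulfur path, 13.4 kcal/mol, are about the same.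

How wide is the gap between those two figures? The barrier in electronic energy above the separated molecules at ωB97M-V/def2-TZVP//B3LYP-D3(BJ)/def2-SVP in the gas phase of the substituted carbon at sulfur path and that of the substituted carbon at carbon path lie 0.6 kcal/mol apart, which counts as about the same. The substituted carbon at carbon path and the substituted carbon at sulfur path lie too close to name a winner.

Might the transition states still differ in their inner structure, whatever their heights? Answering that takes a measure of bond change, and the bond orders are of Wiberg's kind, in the IAO basis, at B3LYP-D3(BJ)/def2-SVP. Start with the chlorine next to the aryl-bearing carbon: C2-C5 has covered 17% of the way to its product bond order at the transition state of the substituted carbon at carbon path, and S9-C1 has covered 21% of the way to its product bond order. Does one of these two bonds count as leading? At the transition state of the substituted carbon at carbon path, S9-C1 and C2-C5 are about equally far along. Now the other pairing: C2-C1 has covered 18% of the way to its product bond order at the transition state of the substituted carbon at sulfur path, and S9-C5 has covered 17% of the way to its product bond order. The same question applies here, and at the transition state of the substituted carbon at sulfur path, C2-C1 and S9-C5 are about equally far along.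

Do the averages tell the two saddle points apart? The mean share of their change in bond order that the two forming bonds have made at the transition state of the substituted carbon at carbon path, 19%, and that at the transition state of the substituted carbon at sulfur path, 18%, are about the same. As for their place along the reaction coordinate, the transition state is early in both paths. How evenly do the two new bonds share the work? The synchronicity at the transition state of the substituted carbon at carbon path, 0.90, is smaller than that at the transition state of the substituted carbon at sulfur path, 0.97.

Could the products separate the paths where the barriers do not? Comparing the two isomers, the reaction energy in electronic energy between the separate, relaxed molecules of the two sides at ωB97M-V/def2-TZVP//B3LYP-D3(BJ)/def2-SVP in the gas phase on the substituted carbon at carbon path, -90.1 kcal/mol, and that on the substituted carbon at sulfur path, -90.0 kcal/mol, are about the same.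

One check remains: what do the barriers look like with the method that supplied the geometries? There, the barrier in electronic energy above the separated molecules at B3LYP-D3(BJ)/def2-SVP in the gas phase on the substituted carbon at carbon path, 8.3 kcal/mol, and that on the substituted carbon at sulfur path, 9.3 kcal/mol, are about the same.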